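Question: for the step `[H]/[N:4]=[CH:2]/[CH:9](ON)[CH:7]=O>>NO/[CH:9]=[CH:2]\[NH:4][CH:7]=O`, how high is the barrier, how long are the two changing bonds at the saddle point, and where on the path does the transition state lie?

The forecaster thought at once of a shift of the formyl group from one end of a three-atom frame to the other. The drawn structures show what that means. In `[H]/[N:4]=[CH:2]/[CH:9](ON)[CH:7]=O` the formyl carbon C7 is bonded to C9, the carbon that also carries the aminooxy group, and C9 is bonded to C2, the carbon of the imine whose nitrogen is N4. In `NO/[CH:9]=[CH:2]\[NH:4][CH:7]=O` C7 is attached to N4. So C7-C9 breaks and N4-C7 forms. N4-C2 drops to a single bond and C9-C2 rises to a double bond. The reacting atoms N4, C2, C9 and C7 make up a ring of four atoms at the transition state.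

The forecaster reasoned that a migrating carbon bridging both termini across so small a ring would have no easy route. It reasoned that the bond from C7 to C9 would have to be weakened considerably while the bond to nitrogen was still poorly formed, and it expected this to cost energy. Against that, the forecaster argued that the lone pair on the imine nitrogen should be drawn to the carbonyl carbon, so the climb should stay under that of a plain alkyl shift. The forecaster thought that the aminooxy group would push electron density from C9 toward the new double bond as the old bond gave way, and that this would ease the passage further. For the geometry, the forecaster pictured the breaking bond as clearly stretched, and it expected the forming bond to be somewhat closer to its final length but still long. To the forecaster the product, an amide next to a conjugated enol ether, should lie below the reactant, so the saddle point should not come late; the guess was a central transition state.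

Now the calculation, geometry first. The bond that has to go starts from C7-C9 measuring 1.53 Å at the reactant end of the path. The optimised saddle point has C7-C9 measuring 2.11 Å at the transition state. On this length, the forecast of 2.15 Å for C7-C9 is 0.04 Å longer than the calculated value and counts as a hit. The other contact of the migrating carbon is N4-C7 measuring 1.67 Å, on its way to N4-C7 measuring 1.37 Å at the product end of the path. The blind forecast of 2.00 Å for N4-C7 at the transition state is 0.33 Å longer than the calculated value.

How far each bond has come is a matter of bond orders, and the charges are IAO charges and the bond orders are of Wiberg's kind, in the IAO basis, at B3LYP-D3(BJ)/def2-SVP. The saddle point shows N4-C7 with a bond order of 0.66 at the transition state and C7-C9 with a bond order of 0.42. The two bonds of the frame that only change their order appear as C9-C2 with a bond order of 1.15 and N4-C2 with a bond order of 1.67. In terms of progress, N4-C7 has covered 56% of the way to its product bond order, and C7-C9 has covered 57% of the way to its product bond order. At the transition state, C7-C9 and N4-C7 are about equally far along, and the computed path carries a synchronicity of 0.99 at the transition state. The path has a single stage. As for the place of the saddle point along that path, the blind forecast that the transition state would be central holds: the transition state is central.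

The charges on the atoms at the ends of the migration can be read beside their starting values. N4 goes from -0.41 e on N4 at the reactant end of the path to -0.27 e on N4 at the transition state. C9 goes from 0.04 e on C9 at the reactant end of the path to -0.12 e on C9 at the transition state.

The energies remain, and a convention is needed for them: what follows is electronic energy at ωB97M-V/def2-TZVP on geometries from B3LYP-D3(BJ)/def2-SVP in the gas phase wherever nothing else is named, with each barrier counted from the minimum at the reactant end of the path. Between its ends the step has a reaction energy of -15.2 kcal/mol in electronic energy between the minima at the two ends of the path at ωB97M-V/def2-TZVP//B3LYP-D3(BJ)/def2-SVP in the gas phase. The four-atom ring is reached over a barrier in electronic energy above the minimum at the reactant end of the path at ωB97M-V/def2-TZVP//B3LYP-D3(BJ)/def2-SVP in the gas phase that comes to 58.3 kcal/mol. For the height of the climb, the blind forecast of 36.0 kcal/mol for the barrier in electronic energy above the minimum at the reactant end of the path at ωB97M-V/def2-TZVP//B3LYP-D3(BJ)/def2-SVP in the gas phase lies 22.3 kcal/mol under the calculated value.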